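In `c1ccc(/[CH:3]=[CH:8]\[O:2][CH2:7][C:6]#[CH:4])cc1>>c1ccc([C@@H:3]([CH:4]=[C:6]=[CH2:7])[CH:8]=[O:2])cc1`, a phenyl ring sits on C3, and C3 and C8 each carry one hydrogen at the two ends of a carbon-carbon double bond. C8 bears the ether oxygen O2, and O2 links it to C7, a methylene carbon. C7 is bonded to C6, and C6 is triple-bonded to C4, the alkyne end with its one hydrogen. The reactant has no other substituent.

As drawn, from left to right, this step is a propargyl Claisen-type [3,3]-sigmatropic rearrangement to an allene.

Which atoms take part? The chain C3, C8, O2, C7, C6, C4 runs through the reactant, with C3 and C4 at its ends. At the saddle point these six reacting atoms form a ring.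

Which bonds change? C3-C4 forms, joining the two ends of the chain. O2-C7 breaks, parting the oxygen from the methylene carbon. C8-O2 rises to a double bond, and C3-C8 drops to a single bond. On the other side of the chain, C7-C6 rises to a double bond, and C6-C4 drops to a double bond. The phenyl ring stays on C3, and its ring bonds stay as drawn.

What is new in the product? O2 is now bonded to C8 alone. C3 is now a stereocentre, drawn with one configuration, and it bears the phenyl ring, one hydrogen, the aldehyde group of C8 and O2, and the allene chain of C4, C6 and C7, whose C7 end is a methylene group. The one new carbon-carbon bond is C3-C4.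

Counted from the reactant at its lowest located minimum: electronic energies, gas phase, geometries from B3LYP-D3(BJ)/def2-SVP throughout. This step's barrier reads 27.5 kcal/mol at B3LYP-D3(BJ)/def2-SVP and 33.2 kcal/mol at ωB97M-V/def2-TZVP, a move by +5.7 kcal/mol. The 112 steps of its class computed alike show +4.7 kcal/mol in the median for that change, eight of ten between +4.0 kcal/mol and +6.5 kcal/mol: this step lies inside that span. Add the class's median to a barrier at B3LYP-D3(BJ)/def2-SVP: in eight of ten or more of these steps the sum lay within 1.8 kcal/mol of the barrier at ωB97M-V/def2-TZVP; on a next step of the class allow for as much. For this step too the sum came within the allowance: 32.2 kcal/mol, 1.0 kcal/mol from its barrier at ωB97M-V/def2-TZVP.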